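Let us begin with the ring of six reacting atoms at the saddle point, and put the whole step on the board: `CO[B:8](OC)[CH2:6][C:9]#[CH:2].FC(F)C[CH:3]=[O:1]>>CO[B:8](OC)[O:1][C@@H:3](CC(F)F)[CH:2]=[C:9]=[CH2:6]`. Going round that ring we meet C2, C3, O1, B8, C6 and C9, in that order. From the drawing, C2 is the end carbon of the triple bond, C6 is the methylene carbon on boron, and C3 and O1 are the carbonyl carbon and oxygen of the aldehyde. Two bonds form, C2-C3 and B8-O1, and C6-B8 breaks. In the drawn product, C9-C6 rises to a double bond, C2-C9 drops from a triple to a double bond and O1-C3 drops to a single bond. The step drawn here, read from left to right, is a propargylboration of an aldehyde, in which the far end of the triple bond takes the carbonyl carbon over a ring of six.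

The saddle point and the minima on both sides are optimised at B3LYP-D3(BJ)/def2-SVP, and each further level is a single point on those geometries. So we have three questions for the board. How high is the saddle point? What reaction energy goes with it? And how far do these numbers differ from level to level? Barriers are counted from the separated molecules; unless something else is named they are given in electronic energy, in the gas phase, at B3LYP-D3(BJ)/def2-SVP. For the saddle point the calculation finds a barrier of 2.2 kcal/mol in electronic energy above the separated molecules at B3LYP-D3(BJ)/def2-SVP in the gas phase. For the whole step we have a reaction energy of -50.7 kcal/mol in electronic energy between the separate, relaxed molecules of the two sides at B3LYP-D3(BJ)/def2-SVP in the gas phase.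

We go through the levels one functional after another, and inside each functional one basis set after another. We begin with B3LYP-D3(BJ)/6-31G(d). In electronic energy in the gas phase, the change from B3LYP-D3(BJ)/def2-SVP to B3LYP-D3(BJ)/6-31G(d)//B3LYP-D3(BJ)/def2-SVP moves the barrier, counted from the separated molecules, by 0.4 kcal/mol, which counts as about the same. Here the step has a reaction energy of -51.0 kcal/mol in electronic energy between the separate, relaxed molecules of the two sides at B3LYP-D3(BJ)/6-31G(d)//B3LYP-D3(BJ)/def2-SVP in the gas phase. The saddle point carries a barrier of 1.8 kcal/mol in electronic energy above the separated molecules at B3LYP-D3(BJ)/6-31G(d)//B3LYP-D3(BJ)/def2-SVP in the gas phase. Taken from the other starting point, it shows a barrier of 13.6 kcal/mol in electronic energy above the complex of the two partners at B3LYP-D3(BJ)/6-31G(d)//B3LYP-D3(BJ)/def2-SVP in the gas phase. The depth of the complex is no sharp number here: in a double-zeta basis close partners borrow each other's basis functions, and that lowers both the complex and the transition state by a few kcal/mol against the separated molecules.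

On to M06-2X/6-31G(d). In electronic energy in the gas phase, the change from B3LYP-D3(BJ)/def2-SVP to M06-2X/6-31G(d)//B3LYP-D3(BJ)/def2-SVP moves the barrier, counted from the separated molecules, by 0.5 kcal/mol, which counts as about the same. The saddle point here shows a barrier of 1.7 kcal/mol in electronic energy above the separated molecules at M06-2X/6-31G(d)//B3LYP-D3(BJ)/def2-SVP in the gas phase. The second starting point yields a barrier of 13.5 kcal/mol in electronic energy above the complex of the two partners at M06-2X/6-31G(d)//B3LYP-D3(BJ)/def2-SVP in the gas phase. The whole step comes out with a reaction energy of -52.8 kcal/mol in electronic energy between the separate, relaxed molecules of the two sides at M06-2X/6-31G(d)//B3LYP-D3(BJ)/def2-SVP in the gas phase.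

Then comes M06-2X/def2-TZVP. On the board goes a barrier of 6.8 kcal/mol in electronic energy above the separated molecules at M06-2X/def2-TZVP//B3LYP-D3(BJ)/def2-SVP in the gas phase. Beside it we write a reaction energy of -47.7 kcal/mol in electronic energy between the separate, relaxed molecules of the two sides at M06-2X/def2-TZVP//B3LYP-D3(BJ)/def2-SVP in the gas phase. In electronic energy in the gas phase, the change from B3LYP-D3(BJ)/def2-SVP to M06-2X/def2-TZVP//B3LYP-D3(BJ)/def2-SVP raises the barrier, counted from the separated molecules, by 4.6 kcal/mol.

Our third functional enters with ωB97X-D/6-311+G(d,p). Now the saddle point carries a barrier of 11.0 kcal/mol in electronic energy above the separated molecules at ωB97X-D/6-311+G(d,p)//B3LYP-D3(BJ)/def2-SVP in the gas phase. The two ends of the step stand at a reaction energy of -43.7 kcal/mol in electronic energy between the separate, relaxed molecules of the two sides at ωB97X-D/6-311+G(d,p)//B3LYP-D3(BJ)/def2-SVP in the gas phase. In electronic energy in the gas phase, the change from B3LYP-D3(BJ)/def2-SVP to ωB97X-D/6-311+G(d,p)//B3LYP-D3(BJ)/def2-SVP raises the barrier, counted from the separated molecules, by 8.8 kcal/mol.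

The row closes with ωB97X-D/def2-TZVP. For the whole step we note a reaction energy of -44.1 kcal/mol in electronic energy between the separate, relaxed molecules of the two sides at ωB97X-D/def2-TZVP//B3LYP-D3(BJ)/def2-SVP in the gas phase. The saddle point, for its part, has a barrier of 11.2 kcal/mol in electronic energy above the separated molecules at ωB97X-D/def2-TZVP//B3LYP-D3(BJ)/def2-SVP in the gas phase. In electronic energy in the gas phase, the change from B3LYP-D3(BJ)/def2-SVP to ωB97X-D/def2-TZVP//B3LYP-D3(BJ)/def2-SVP raises the barrier, counted from the separated molecules, by 9.0 kcal/mol.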